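The structures of `CO/[CH:3]=[CH:8]/CCC/[CH:4]=[CH:5]/[C:2](Cl)=[CH2:6]>>CO[C@H:3]1[CH2:6][C:2](Cl)=[CH:5][C@@H:4]2CCC[C@@H:8]21` show what surrounds the reacting atoms. A chlorine sits on C2, inside the diene C6, C2, C5, C4, and C6 is a methylene end. A methoxy group sits on C3, and C8 is the other carbon of that double bond. A chain of three methylene groups links C4 to C8. Two bonds form, C6-C3 and C4-C8. C2-C5 rises to a double bond, and C6-C2, C5-C4 and C3-C8 each drop to a single bond. The product, as drawn, has a six-membered ring fused to a five-membered ring. As drawn, from left to right, this step is an intramolecular Diels-Alder reaction.

How high is the saddle point of this step? And what becomes of that figure when the kind of energy or the starting point of the count is changed? For this discussion, what follows is electronic energy at ωB97M-V/def2-TZVP on geometries from B3LYP-D3(BJ)/def2-SVP in the gas phase, with each barrier counted from the reactant at its lowest located minimum, wherever nothing else is named. On that footing the step has a barrier of 32.2 kcal/mol above the reactant at its lowest located minimum, in electronic energy at ωB97M-V/def2-TZVP//B3LYP-D3(BJ)/def2-SVP in the gas phase.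

Zero-point energy is the vibrational energy that a molecule retains even in its lowest vibrational state. With that term included, the step has a barrier of 32.3 kcal/mol above the reactant at its lowest located minimum, in electronic energy with zero-point energy at ωB97M-V/def2-TZVP//B3LYP-D3(BJ)/def2-SVP in the gas phase. Enthalpy comes next, with a barrier of 31.3 kcal/mol above the reactant at its lowest located minimum, in enthalpy at ωB97M-V/def2-TZVP//B3LYP-D3(BJ)/def2-SVP in the gas phase. The free energy places the saddle point at a barrier of 35.2 kcal/mol above the reactant at its lowest located minimum, in free energy (harmonic, 1 atm) at ωB97M-V/def2-TZVP//B3LYP-D3(BJ)/def2-SVP in the gas phase. A separate treatment of the low modes brings a barrier of 34.0 kcal/mol above the reactant at its lowest located minimum, in free energy (low modes after Grimme, 1 atm) at ωB97M-V/def2-TZVP//B3LYP-D3(BJ)/def2-SVP in the gas phase. The standard state is the remaining choice, and the harmonic treatment then gives a barrier of 35.2 kcal/mol above the reactant at its lowest located minimum, in free energy (harmonic, 1 M) at ωB97M-V/def2-TZVP//B3LYP-D3(BJ)/def2-SVP in the gas phase. Under the same change, the treatment of the low modes gives a barrier of 34.0 kcal/mol above the reactant at its lowest located minimum, in free energy (low modes after Grimme, 1 M) at ωB97M-V/def2-TZVP//B3LYP-D3(BJ)/def2-SVP in the gas phase.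

From where is the count taken? The path has a starting point of its own, and from there the calculation arrives at a barrier of 28.8 kcal/mol above the minimum at the reactant end of the path, in electronic energy at ωB97M-V/def2-TZVP//B3LYP-D3(BJ)/def2-SVP in the gas phase.

The step ends with a reaction energy of -40.0 kcal/mol between the minima at the two ends of the path, in electronic energy at ωB97M-V/def2-TZVP//B3LYP-D3(BJ)/def2-SVP in the gas phase. The geometry calculation has a reaction energy of -35.6 kcal/mol between the minima at the two ends of the path, in electronic energy at B3LYP-D3(BJ)/def2-SVP in the gas phase.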